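On the alkene `CC/[CH:7]=[CH:9]/[N+](=O)[O-]`, drawn as the E isomer, an ethyl group sits on C7 and a nitro group on C9. The ylide `[CH:1]#[N+:3][CH2-:6]` has one hydrogen on C1 and two on C6, with N3 between these two carbons; N3 carries a formal positive charge and C6 a formal negative charge. The product side is `CC[C@@H:7]1[CH2:6][N:3]=[CH:1][C@H:9]1[N+](=O)[O-]`. As drawn, from left to right, this step is a 1,3-dipolar cycloaddition of a nitrile ylide to an alkene. The product holds a five-membered ring of four carbons and one nitrogen. Two new bonds appear on the product side: C1-C9 forms, joining the hydrogen-bearing end of the triple bond to the nitro-bearing alkene carbon, and C6-C7 forms, joining the methylene end of the ylide to the ethyl-bearing alkene carbon. No link between two atoms is drawn as gone outright, and C9-C7 drops to a single bond. The carbon-nitrogen triple bond of the ylide is a double bond in the product, which makes the ring a cyclic imine. N3 and C6 carry no formal charge on the product side. C7 and C9 are stereocentres of the product, each drawn with a defined configuration. Both levels are run on one set of geometries, from B3LYP-D3(BJ)/def2-SVP; each reaction energy is taken between the separate, relaxed molecules of the two sides; the comparison is of electronic energies in the gas phase. For this step the calculation gives a reaction energy of -62.0 kcal/mol at B3LYP/def2-SVP and of -68.7 kcal/mol at B3LYP-D3(BJ)/def2-SVP; that is a shift of -6.7 kcal/mol. Among the 262 steps counted for this class, the median shift is -7.4 kcal/mol and eight of ten fall between -9.0 kcal/mol and -6.1 kcal/mol; this step is among those counted and lies inside that span. On a further step of the class, take 7.4 kcal/mol off the value at B3LYP/def2-SVP, and the result estimates its reaction energy at B3LYP-D3(BJ)/def2-SVP, usually to within 1.6 kcal/mol (how far the span above reaches from its median); such a margin covers the move from one level to the other and says nothing of the error left at the second. Applied to this step, the rule turns -62.0 kcal/mol into -69.4 kcal/mol (less 7.4 kcal/mol); the value computed at B3LYP-D3(BJ)/def2-SVP is -68.7 kcal/mol, a gap of 0.7 kcal/mol, inside the margin.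

How often such an estimate holds was counted on some computed cases of the class; for further cases it may hold less often.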